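Question: which bonds are made and broken in the step `Fc1ccccc1[C@:2]12[CH:1]=[CH:9][C@H:4]([CH:7]=[CH:8]1)[CH2:6][CH2:5]2>>Fc1ccccc1-[c:2]1[cH:1][cH:9][cH:4][cH:7][cH:8]1.[CH2:6]=[CH2:5]`, and what do its two sides hold?

The step drawn here, read from left to right, is a retro-Diels-Alder loss of an alkene from a bicyclooctadiene to an arene.

C2-C5 and C4-C6 are the bonds that have to break, and no new bond has to be made between atoms that were apart. The reactant `Fc1ccccc1[C@:2]12[CH:1]=[CH:9][C@H:4]([CH:7]=[CH:8]1)[CH2:6][CH2:5]2` is a single molecule built on a bicyclic skeleton of eight carbons. Three two-carbon bridges span its bridgeheads C2 and C4: the alkene unit C1-C9, the alkene unit C7-C8 and the saturated unit C6-C5. C2 carries an ortho-fluorophenyl group and no hydrogen, C4 carries one hydrogen, and C5 and C6 carry two hydrogens each. The product side holds two molecules. One is `Fc1ccccc1-[c:2]1[cH:1][cH:9][cH:4][cH:7][cH:8]1`, a biaryl whose new six-membered arene ring consists of C2, C1, C9, C4, C7 and C8. The other is `[CH2:6]=[CH2:5]`, ethene, made of C5 and C6. With C2-C5 and C4-C6 gone, C6-C5 rises to a double bond. C2-C1, C2-C8, C9-C4 and C4-C7, drawn single in the reactant, gain double-bond character in the arene ring. C1-C9 and C7-C8, drawn double in the reactant, become ring bonds of that arene. C2 and C4 are saturated carbons on the reactant side and ring carbons of the arene on the product side.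

The two reaction energies told here are taken between the separate, relaxed molecules of the two sides, as the product side's energy less the reactant side's; energies, geometries and harmonic frequencies alike come from B3LYP-D3(BJ)/def2-SVP, gas phase; the class is one in which one molecule becomes two; each species counts as an ideal gas at 1 atm, 298.15 K. A correction of -16.4 kcal/mol leads from this step's reaction energy of -6.6 kcal/mol in electronic energy to -23.0 kcal/mol in free energy. The entropy term alone comes to -13.8 kcal/mol: two molecules move and turn freely where one did, and what was vibration is now free motion; the remaining -2.6 kcal/mol of the correction comes from zero-point energy and thermal enthalpy. Taking every class together, over 8,144 computed steps in which one molecule becomes two, none larger than 24 non-hydrogen atoms, the correction has a median of -15.1 kcal/mol, and four in five lie between -17.1 kcal/mol and -13.3 kcal/mol; so a step of no known class is estimated by its electronic reaction energy less 15.1 kcal/mol, with 2.0 kcal/mol as the margin. The margin is too narrow for some kinds of splitting, though, which take off about 18 kcal/mol. Narrowed to this class (149 counted steps) the median correction is -16.5 kcal/mol and four in five fall between -17.0 kcal/mol and -15.8 kcal/mol; the step told here stands inside that range. The class's rule gives a further step's reaction energy in free energy as its electronic reaction energy less 16.5 kcal/mol, give or take 0.7 kcal/mol, that range's farthest reach from its median; both margins are on the correction between the two kinds of energy, neither on the level's own error. On this step the coarser rule gives -21.7 kcal/mol against -23.0 kcal/mol computed: 1.3 kcal/mol apart, inside the coarser rule's margin of 2.0 kcal/mol. The class's rule yields -6.6 kcal/mol less 16.5 kcal/mol, that is -23.1 kcal/mol, and leaves 0.1 kcal/mol to the computed -23.0 kcal/mol: inside the class's margin of 0.7 kcal/mol; of the two the class's rule lands nearer.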